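`C/[CH:1]=[CH:4]/[CH2:9][B:2]1OCCO1>>C[C@@H:1]([CH:4]=[CH2:9])[B:2]1OCCO1`

`Brc1ccc(/[CH:1]=[CH:4]/[CH2:9][B:2]2OCCO2)cc1>>Brc1ccc([C@H:1]([CH:4]=[CH2:9])[B:2]2OCCO2)cc1`

The two reactions shown share their class: either one, taken from left to right as drawn, is a 1,3-borotropic shift of an allylboron compound.

Both reactions are built on the same four reacting atoms, the carbon chain C1, C4, C9 and the boron atom B2, and in both B2 belongs to a five-membered ring made up of the boron itself, two oxygen atoms and two carbon atoms. On the left-hand side of each reaction, C1 and C4 are joined by a double bond, C4 is joined to the methylene carbon C9, and C9 bears B2. The right-hand side of each has a bond that the left-hand side lacks, B2-C1, and B2-C9 is gone. C4-C1 drops to a single bond and C9-C4 rises to a double bond. Each right-hand side thus carries boron on C1, and C4 and C9 form a terminal alkene attached to that carbon.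

The one changed group is the substituent on C1: a methyl group in the methyl member and a 4-bromophenyl group in the 4-bromophenyl member, whose bromine stands on the ring carbon opposite the one bonded to C1. On the left-hand side this group sits on C1, one of the atoms whose bonds change, with B2 at the other end of the chain, on C9. On the right-hand side the group and B2 share C1.

What is compared throughout is the electronic reaction energy in the gas phase; one definition serves both members: right-hand side less left-hand side, taken between the reactant and the product, each at its lowest located minimum; the structures of reactants and products were optimised once, at B3LYP-D3(BJ)/def2-SVP, and both levels use them; two reaction energies within 1.0 kcal/mol of each other are too close to call; otherwise the more negative one is named as the lower.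

The methyl member has a reaction energy of 3.4 kcal/mol at M06-2X/def2-TZVP, the 4-bromophenyl member one of 5.5 kcal/mol; the two differ by 2.1 kcal/mol, with the methyl member the lower.

Taken at ωB97M-V/def2-TZVP, the reaction energy is 3.1 kcal/mol in the methyl member's case and 4.5 kcal/mol in the 4-bromophenyl member's: a difference of 1.4 kcal/mol, and the methyl member lies lower.

The difference, the 4-bromophenyl member's reaction energy less the methyl member's, is itself a reaction energy: that of a formal exchange, the 4-bromophenyl member's reaction run forwards and the methyl member's run backwards.

On going from M06-2X/def2-TZVP to ωB97M-V/def2-TZVP the reaction energy of the methyl member shifts by -0.3 kcal/mol, the one of the 4-bromophenyl member by -1.0 kcal/mol; the difference between the two changes by 0.7 kcal/mol, from +2.1 kcal/mol to +1.4 kcal/mol.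

For 130 counted pairs from 95 reactions of the class, the median sizes are 0.4 kcal/mol for the shift of a reaction energy and 0.6 kcal/mol for the change of a difference; in eight pairs out of ten the change stays at 1.0 kcal/mol or less; 99 pairs can be ranked at M06-2X/def2-TZVP, and at ωB97M-V/def2-TZVP the ranking is unchanged in 95, reversed in none and lost, as too close, in 4; this pair is one of the pairs counted for the class.

If a further pair from the class is to be judged, the difference at ωB97M-V/def2-TZVP can be put equal to the one at M06-2X/def2-TZVP, a rule that is off by 1.0 kcal/mol or less eight times out of ten; in 95 of the 99 ranked pairs the lower member stays the same; for a single reaction energy the median shift, 0.4 kcal/mol, is not above the 0.6 kcal/mol by which a difference changes; what is measured is the change of level, not the error of either level.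

Carried over unchanged, this pair's difference would be off by 0.7 kcal/mol, within the 1.0 kcal/mol allowed; the methyl member stays the lower member, at M06-2X/def2-TZVP and at ωB97M-V/def2-TZVP.

How often such an estimate holds was counted on some computed cases of the class; for further cases it may hold less often.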